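On seeing the structures, the forecaster thought of an intramolecular shift of an alkyl group. The reactant is `CC(=[C:1]=[NH2+])[N:2]([O-])[CH2:9]C` and the product is `C/C(=[C:1](\N)[CH2:9]C)[N:2]=O`. As drawn, the reactant carries a formal negative charge on the oxygen attached to N2 and a formal positive charge on the terminal nitrogen attached to C1, while the product is drawn without formal charges and bears a nitroso group at N2. Two bonds change: C9-N2 breaks, and C9-C1 forms. The reacting atoms make up a ring of four atoms at the transition state.

The forecaster reasoned that the negatively charged oxygen would push electron density toward N2, and that N2 would then release the ethyl group with its bonding pair toward C1. It reasoned that C1 should be strongly electrophilic next to the positive charge. The forecaster argued that the removal of charge separation should make the step very exothermic, so that the transition state would be early. The breaking bond was accordingly expected to be only somewhat stretched, and the forming bond was expected to be still long. The forecaster held that the relief of charge and the closeness of C9 to C1 should keep the barrier below the values it associated with neutral alkyl shifts, although it expected the bridging arrangement of the migrating carbon to cost something.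

The geometry of the saddle point comes next. The calculation gives C9-C1 at 2.30 Å and C9-N2 at 2.13 Å at the transition state. For what follows on bonding, charges are IAO charges and bond orders are Wiberg bond orders in the IAO basis, at B3LYP-D3(BJ)/def2-SVP on the data set's geometries. At the saddle point the calculation gives a C9-C1 bond order of 0.40 at the transition state and a C9-N2 bond order of 0.35. On how far each bond has come: C9-C1 has made 38% of its change in bond order, and C9-N2 has made 63% of its change in bond order. Set side by side, C9-N2 is further along than C9-C1 at the transition state. As a single figure for both bonds, on average the two forming and breaking bonds stand at 51% of their change in bond order at the transition state. The charges on the three reacting atoms are -0.06 e on C1, -0.16 e on C9 and 0.14 e on N2.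

The question of height requires a convention for the energies: the level is B3LYP-D3/TZVP in the gas phase and the energies are given in electronic energy, unless something else is named; a barrier is counted from the reactant as the data set optimised it on its own. The energies are the RGD1 data set's own, at B3LYP-D3/TZVP; the set assigned the saddle point to this reaction with a trained classifier and reports no path followed from it at a DFT level; bond orders and charges are ours, at B3LYP-D3(BJ)/def2-SVP on the data set's geometries. For the forward direction the calculation gives a barrier of 44.7 kcal/mol in electronic energy at B3LYP-D3/TZVP in the gas phase (above the reactant as the data set optimised it on its own). Between the two sides it gives a reaction energy of -31.8 kcal/mol in electronic energy at B3LYP-D3/TZVP in the gas phase (between the molecules of the two sides, each as the data set optimised it on its own). For the way back it gives a reverse barrier of 76.4 kcal/mol in electronic energy at B3LYP-D3/TZVP in the gas phase (above the product as the data set optimised it on its own).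

The verdicts can now be taken item by item. On the forming bond, the blind forecast of 2.15 Å for C9-C1 at the transition state came out 0.15 Å too short, which counts as a hit. On the breaking bond, the forecast of 1.85 Å for C9-N2 came out 0.28 Å too short. On the position of the saddle point, the blind forecast that the transition state would be early does not hold: the saddle point is central. On the height, the blind forecast of 22.0 kcal/mol for the barrier in electronic energy at B3LYP-D3/TZVP in the gas phase (above the reactant as the data set optimised it on its own) came out 22.7 kcal/mol too low.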